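At the reactant end of the path, before any bond has started to change, the molecule is a closed ring. The step as drawn is `CO[C:5]1=[N:3][C@@H:1](c2ccc(C#N)cc2)[CH2:9]1>>CO[C:5](/[N:3]=[CH:1]/c1ccc(C#N)cc1)=[CH2:9]`. As drawn, from left to right, this step is a four-electron ring opening of a 1-azetine.

The reactant, `CO[C:5]1=[N:3][C@@H:1](c2ccc(C#N)cc2)[CH2:9]1`, holds a four-membered ring of three carbons and one nitrogen. Read round by its labels, C1 is bonded to N3, N3 is doubly bonded to C5, C5 is bonded to C9, and C9 is bonded back to C1. C1 carries one hydrogen and an aryl group, a benzene ring with a cyano group para to the point of attachment; C1 is also the stereocentre of the reactant as drawn. N3 carries no group beyond its two ring neighbours. C5 carries a methoxy group, attached through its oxygen, and no hydrogen. C9 is a methylene carbon with two hydrogens and no other group. The bond that opens therefore joins a carbon bearing the aryl group to a methylene carbon, and the methoxy group stands on C5, the ring neighbour of both C9 and N3.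

The product, `[CH2:9]=[C:5](/[N:3]=[CH:1]/c1ccc(C#N)cc1)OC`, is an open chain with the reacting atoms in the sequence C9, C5, N3, C1. C9 is now a terminal methylene end, doubly bonded to C5. C5 still bears the methoxy group and is singly bonded to N3. N3 is doubly bonded to C1, which still bears its hydrogen and the aryl group and is no longer a stereocentre.

Between these two structures, four bonds change. C9-C1 breaks, and the ring is lost with it. C9-C5 rises to a double bond. N3-C1 rises to a double bond. C5-N3 drops to a single bond. No new bond appears between atoms that were unconnected in the reactant, and no atom enters or leaves: reactant and product are isomers. The methoxy group, the cyano group and the benzene ring are drawn alike on both sides, and each carbon keeps its hydrogens. As drawn, two electron pairs move: the pair of C9-C1 and the double-bond pair between C5 and N3.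

A bond's progress is the share made of its change in Wiberg bond order from end to end of the path; the energies, electronic, in the gas phase, at B3LYP-D3(BJ)/def2-SVP, count from the minimum at the reactant end of the path. 29.3 kcal/mol is the barrier, -0.6 kcal/mol the reaction energy. The saddle point in numbers: C9-C1 2.17 Å (bond order 0.53). 49%: so far the breaking bond has come at the saddle point; over 284 steps of the class, computed alike, the median is 46%, and the middle eight tenths run from 44% to 50%: this step lies at the upper edge of that span, within a point of its end. Cut in two at their median reaction energy, -6.2 kcal/mol, these steps part so: the more downhill half has its saddle points at a median of 45%, the other half at 47%: in this class the bonds have come less far at the saddle points of the more downhill steps; this step is of the less downhill half. Three classes, computed alike and ordered by their median reaction energies, each with that median and, behind it, the median of how far the bonds have come at its saddle points: 410 steps of the kind a 1,3-dipolar cycloaddition of a nitrile sulfide to an alkene: -33.6 kcal/mol, 27%; 90 steps of the kind a [3,3]-sigmatropic rearrangement of an allylic imidate to an amide (the Overman type): -19.1 kcal/mol, 45%; this step's own class, 284 steps: -6.2 kcal/mol, 46%. Eight of ten or more of the steps of this step's class keep within 4 points of its median; allow for as much on a next step of the class; less far the more downhill that next step is. On the same geometries the more reliable ωB97M-V/def2-TZVP gives this step a barrier of 34.8 kcal/mol and a reaction energy of +6.2 kcal/mol. In electronic energy the step is therefore uphill, not downhill. At ωB97M-V/def2-TZVP the median reaction energy for this step's class would be about -1 kcal/mol in place of -6.2 kcal/mol. At ωB97M-V/def2-TZVP the median reaction energy for the 1,3-dipolar cycloaddition of a nitrile sulfide to an alkene would be about -44 kcal/mol in place of -33.6 kcal/mol.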